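For the step `CS[c:5]1o[cH:2][cH:8][cH:4]1.FC(F)C[CH:6]=[O:9]>>CS[C@@:5]12O[C@@H:2]([CH:8]=[CH:4]1)[O:9][C@@H:6]2CC(F)F`, how high is the barrier at each of three levels of theory, and how far do those levels differ for this one saddle point?

Two bonds have to be made, C5-C6 and C2-O9, and no bond is drawn as breaking. In the same step, C6-O9 drops to a single bond, C5-C4 and C8-C2 drop to single bonds, and C4-C8 rises to a double bond. As drawn, from left to right, this step is a hetero-Diels-Alder reaction of a diene with a heterodienophile.

The five-membered ring of `CS[c:5]1[cH:4][cH:8][cH:2]o1` carries the methylthio group on C5 and reacts through C5 and C2, the two carbons bonded to the ring oxygen. The aldehyde `[O:9]=[CH:6]CC(F)F` offers C6 and O9. In the product `CS[C@@:5]12[CH:4]=[CH:8][C@@H:2]([O:9][C@@H:6]1CC(F)F)O2`, the ring oxygen bridges C5 and C2. At the saddle point the reacting atoms form a ring of six atoms, and the shape is exo. The saddle point and the minima on both sides were optimised at B3LYP-D3(BJ)/def2-SVP, and the other two levels are single points on those structures.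

What barrier does the geometry's own level give, what do the two single-point levels give for the same structures, and on which side of zero does the reaction energy lie at each?

What follows is electronic energy at B3LYP-D3(BJ)/def2-SVP in the gas phase, with each barrier counted from the separated molecules, wherever nothing else is named. The calculation finds a barrier of 23.9 kcal/mol in electronic energy above the separated molecules at B3LYP-D3(BJ)/def2-SVP in the gas phase. The next level assigns the same saddle point a barrier of 23.9 kcal/mol in electronic energy above the separated molecules at M06-2X/6-31G(d)//B3LYP-D3(BJ)/def2-SVP in the gas phase. The third level yields a barrier of 27.7 kcal/mol in electronic energy above the separated molecules at ωB97M-V/def2-TZVP//B3LYP-D3(BJ)/def2-SVP in the gas phase.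

Now the two sides of the drawn step. The optimised minima come out with a reaction energy of 2.3 kcal/mol in electronic energy between the separate, relaxed molecules of the two sides at B3LYP-D3(BJ)/def2-SVP in the gas phase. The same minima, as single points, carry a reaction energy of -5.0 kcal/mol in electronic energy between the separate, relaxed molecules of the two sides at M06-2X/6-31G(d)//B3LYP-D3(BJ)/def2-SVP in the gas phase. The third level assigns them a reaction energy of -1.9 kcal/mol in electronic energy between the separate, relaxed molecules of the two sides at ωB97M-V/def2-TZVP//B3LYP-D3(BJ)/def2-SVP in the gas phase.

Now each single-point barrier is set beside the barrier from the geometry's own level, in the same order. In electronic energy in the gas phase, the change from B3LYP-D3(BJ)/def2-SVP to M06-2X/6-31G(d)//B3LYP-D3(BJ)/def2-SVP moves the barrier, counted from the separated molecules, by 0.0 kcal/mol: the two values count as about the same. For the other single point, in electronic energy in the gas phase, the change from B3LYP-D3(BJ)/def2-SVP to ωB97M-V/def2-TZVP//B3LYP-D3(BJ)/def2-SVP raises the barrier, counted from the separated molecules, by 3.8 kcal/mol.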